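Start with the groups that sit on the reacting atoms, as the drawing has them: `c1(ccc(cc1)/[CH:8]=[CH:6]/C(=O)NO)-c1c(-c2ccc(OC)cc2)ncn1C.[CH:5]1C[CH:3]=[CH:1][CH:2]=1>>c1c(ccc(c1)OC)-c1c(n(C)cn1)-c1ccc(cc1)[C@@H:8]1[C@H:6]([C@H:5]2[CH:2]=[CH:1][C@@H:3]1C2)C(=O)NO`. On the alkene of the substrate, C6 carries a hydroxamic acid group through its carbonyl carbon. C8 carries a benzene ring linked to a methylimidazole bearing a methoxyphenyl group. C3 and C5, at the ends of the diene of the cyclopentadiene, bear only hydrogen, and C1 and C2 lie between them.

What must change? C8-C3 and C6-C5 form as new bonds. C1-C2 rises to a double bond, while C8-C6, C3-C1 and C2-C5 each drop to a single bond. The drawing shows a Diels-Alder reaction.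

What could be argued before any calculation? The forecaster was shown the structures, the bonds that change, the method and what was asked, and no number. The forecaster reasoned that the carbonyl would activate the alkene by lowering its acceptor orbital. It reasoned that the aryl ring on C8 would pull the other way, because its conjugation with the alkene would be lost on reaction. It thought that the electron-rich biaryl-imidazole system would weaken the activation by donating into the acceptor. The forecaster thought that dispersion contact between the diene and the carbonyl or aryl groups would lower the barrier in the gas phase. It reasoned that the preorganised diene would help as well.

The forecaster expected C8-C3 to be the shorter forming bond, because a polar component should favour bonding at the beta carbon. It reasoned that C6 could hold developing negative charge as an enolate-like centre. That should leave C6-C5 as the longer forming bond. It thought that the aryl group at C8 would keep the difference moderate, because that group should also stabilise charge. Coordinates and energies were obtained with OrbMol v2 (a neural network potential). The potential aims to copy ωB97M-V/def2-TZVPD. Energies and geometries both include a correction from a small network trained on like steps at the potential's target DFT level.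

An argument of this kind needs testing, so how far apart are the reacting carbons at the transition state? C8-C3 at the transition state, 2.13 Å, is shorter than C6-C5, 2.25 Å. The blind guess of 2.12 Å for C8-C3 in the transition state was 0.01 Å too short. Turning to the other forming bond, the guess of 2.38 Å for C6-C5 was 0.13 Å too long. What do these bonds look like once made? The calculation returns C8-C3 at 1.57 Å at the end of the path and C6-C5 at 1.57 Å at the end of the path.

Lengths are one measure; what of the bonding itself? Charges and Wiberg bond orders are from GFN2-xTB. The forming bonds show a bond order of 0.36 for C8-C3 at the saddle and a bond order of 0.29 for C6-C5. The alkene has a bond order of 1.41 for C8-C6. Within the diene stand a bond order of 1.44 for C3-C1, a bond order of 1.41 for C1-C2 and a bond order of 1.47 for C2-C5.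

How high does the barrier lie, and on what footing can that be asked? The scale is gas-phase electronic energy, from the isolated molecules. The step faces a barrier that comes to 12.9 kcal/mol. The blind forecast of 14.0 kcal/mol for the barrier lay 1.1 kcal/mol too high. Where does the step finish? The calculation arrives at an energy of reaction of -25.0 kcal/mol between the separate, relaxed molecules of both sides. The path was traced from one starting conformer. The carbonyl group on the alkene lies under the diene (endo), and the other approach is not told here.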